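`CC(=O)N(C)[C:2]1=[CH:9][C@H:6]2O[C@@H:5]1[CH:1]=[CH:7]2>>CC(=O)N(C)[c:2]1[cH:9][cH:6]o[cH:5]1.[CH:7]#[CH:1]`

`Fc1cc(F)cc([C:2]2=[CH:9][C@@H:6]3O[C@H:5]2[CH:1]=[CH:7]3)c1>>Fc1cc(F)cc(-[c:2]2[cH:9][cH:6]o[cH:5]2)c1.[CH:7]#[CH:1]`

Taken from left to right as drawn, the one reaction is a retro-Diels-Alder loss of an alkyne from a 7-oxanorbornadiene to a furan and so is the other.

The single change between the two structures is the group on C2: an acetyl(methyl)amino group in the acetyl(methyl)amino member, a 3,5-difluorophenyl ring in the 3,5-difluorophenyl member. The left-hand side of each reaction holds one bicyclic molecule, whose bridgeheads C5 and C6 are linked by three bridges: the ring oxygen, the two-carbon unit of C1 and C7, and the two-carbon unit of C2 and C9. The right-hand side holds two molecules: a furan, whose five-membered ring consists of C2, C9, C6, C5 and the oxygen, and the alkyne made of C1 and C7. In both members, C6-C7 breaks and C5-C1 breaks. C6-C9 and C2-C5, single bonds on the left-hand side, are double bonds in the furan as drawn. C9-C2 drops to a single bond. C1-C7, a double bond on the left-hand side, is a triple bond in the alkyne. The group is attached to C2 through its nitrogen in the acetyl(methyl)amino member and through a ring carbon in the 3,5-difluorophenyl member. C2 is an end of C2-C5 and of C9-C2, and it stands next to C5, a bridgehead of the left-hand side and an end of the broken C5-C1. On the right-hand side the group sits on the furan carbon flanked by C9 and C5, and the alkyne is the same molecule in both members.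

The same structures, optimised at B3LYP-D3(BJ)/def2-SVP, are used for both kinds of energy, and the harmonic frequencies come from that level; two reaction energies within 1.0 kcal/mol of each other are too close to call; otherwise the more negative one is named as the lower; a reaction energy is, for both members, the difference between the separate, relaxed molecules of the two sides, left-hand side subtracted from right-hand side; only the kind of energy changes; level and medium stay B3LYP-D3(BJ)/def2-SVP and the gas phase; free energy is meant at 298.15 K, with each molecule as an ideal gas at 1 atm; both reactions split one molecule into two; the entropy gained with the new free motion enters only the free energy, with a minus sign.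

In electronic energy the acetyl(methyl)amino member shows a reaction energy of 17.6 kcal/mol, the 3,5-difluorophenyl member one of 15.1 kcal/mol; the difference comes to 2.5 kcal/mol, and the lower value belongs to the 3,5-difluorophenyl member.

For the reaction energy in free energy the calculation returns 2.5 kcal/mol for the acetyl(methyl)amino member and 0.0 kcal/mol for the 3,5-difluorophenyl member; the difference comes to 2.5 kcal/mol, and the lower value belongs to the 3,5-difluorophenyl member.

Run the 3,5-difluorophenyl member's reaction forwards and the acetyl(methyl)amino member's backwards, on paper: the energy of that exchange is the 3,5-difluorophenyl member's reaction energy less the acetyl(methyl)amino member's.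

As the kind of energy changes, the acetyl(methyl)amino member's reaction energy shifts by -15.1 kcal/mol, the 3,5-difluorophenyl member's by -15.1 kcal/mol; the difference is -2.5 kcal/mol both times: unchanged to the tenth.

The count for this class covers 202 pairs built from 157 reactions: a pair's difference changes by a median of 0.3 kcal/mol, against 15.3 kcal/mol for a reaction energy alone, both as sizes; in eight pairs out of ten the change is 1.3 kcal/mol or less; of 108 pairs with a lower member in electronic energy, that member is still the lower in free energy in 94, the other one in none, and the call is too close in 14; this pair was itself counted.

On a further pair from this class, take the difference in free energy to be its value in electronic energy: within 1.3 kcal/mol of that value eight times out of ten; the ranking is kept in 94 of 108 ranked pairs; for a single reaction energy the median shift is 15.3 kcal/mol, two times the difference's 0.3 kcal/mol or more; the 1.3 kcal/mol reflects how the differences scatter, not how accurate the harmonic treatment is.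

The rule holds exactly here: the difference is the same to the tenth at both settings; and the 3,5-difluorophenyl member keeps the lower reaction energy from electronic energy to free energy.

How often such an estimate holds was counted on some computed cases of the class; for further cases it may hold less often.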